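The bonds that have to break in `Clc1cccc([C:1]2(c3cccc(Cl)c3)[N:8]=[N:4][CH2:7][S:3]2)c1>>Clc1cccc([C-:1](c2cccc(Cl)c2)[S+:3]=[CH2:7])c1.[N:8]#[N:4]` are C7-N4 and N8-C1. As drawn, from left to right, this step is a loss of dinitrogen from a 2,5-dihydro-1,3,4-thiadiazole to a reactive thiocarbonyl ylide, which goes on to a thiirane in the Barton-Kellogg olefination. The reactant `Clc1cccc([C:1]2(c3cccc(Cl)c3)[N:8]=[N:4][CH2:7][S:3]2)c1` is built on one five-membered ring, which runs through C1, N8, N4, C7 and S3 and closes by the bond from S3 back to C1. N8 and N4 are joined by a double bond and form the azo unit of the ring. C1 carries four bonds to atoms other than hydrogen: one to N8, one to S3 and one to each of two meta-chlorophenyl rings, so it bears no hydrogen. The two aryl groups are identical, each with its chlorine meta to the carbon attached to C1. C7 is a methylene carbon with two hydrogens, standing between N4 and S3. S3 has C1 and C7 as its two neighbours and is formally uncharged. The step makes no new link between atoms that were apart in the reactant. N4 and N8 leave as `[N:8]#[N:4]`, and N4-N8 rises to a triple bond. The five-membered ring gives way to the open three-atom chain of `[CH2:7]=[S+:3][C-:1](c1cccc(Cl)c1)c1cccc(Cl)c1`, in which C7-S3 rises to a double bond and C7 is a terminal methylene carbon. S3 now bears a formal positive charge, and C1, with three neighbours, bears a formal negative charge. Electronic energies in the gas phase, barriers from the reactant at its lowest located minimum; both levels on geometries from B3LYP-D3(BJ)/def2-SVP. 19.7 kcal/mol at B3LYP-D3(BJ)/def2-SVP, 25.0 kcal/mol at ωB97M-V/def2-TZVP: this step's barrier moves by +5.3 kcal/mol between the two. In its class the 36 steps computed alike have a median move of +4.7 kcal/mol; between +2.7 kcal/mol and +5.6 kcal/mol fall eight of ten moves: this step lies inside that span. Take what B3LYP-D3(BJ)/def2-SVP gives for the barrier of a next step computed alike, add the class's median, and the result estimates the ωB97M-V/def2-TZVP barrier within an allowance of 2.0 kcal/mol: in eight of ten cases or more a counted step stayed within the allowance. Left as it stands, this step's 19.7 kcal/mol at B3LYP-D3(BJ)/def2-SVP lies 5.3 kcal/mol from its barrier at ωB97M-V/def2-TZVP; once the median is added the distance is 0.6 kcal/mol (the sum: 24.4 kcal/mol): within the allowance. The 36 steps counted include this step.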